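Exam question: for the step `FC(F)[C:4]#[N+:7][S-:3].CCO[CH:5]=[C:1](C)C>>CCO[C@@H:5]1[S:3][N:7]=[C:4](C(F)F)[C:1]1(C)C`, which bonds change at which atoms, and how high is its barrier?

Answer: two bonds have to be made, C4-C1 and S3-C5, and none has to be broken outright. Two further bonds remain between the same atoms and change their order as drawn: C4-N7, a triple bond that ends as a double bond, and C1-C5, which drops to a single bond.

One partner is the nitrile sulfide `FC(F)[C:4]#[N+:7][S-:3]`, an open chain of C4, N7 and S3, with a difluoromethyl group on C4, a formal plus charge on N7 and a formal minus charge on S3. The two ends of that chain are C4 and S3. The other partner is the enol ether `CCO[CH:5]=[C:1](C)C`, in which a double bond joins C5, carrying the ethoxy group and one hydrogen, to C1, carrying two methyl groups. The ends of the chain meet the ends of that double bond: C4 goes to C1, and S3 goes to C5.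

The three atoms of the chain and the two of the double bond make up the ring of the product `CCO[C@@H:5]1[S:3][N:7]=[C:4](C(F)F)[C:1]1(C)C`, which has five ring atoms in the order C5, S3, N7, C4, C1. The formal charges are gone there: S3 has single bonds to N7 and C5, and N7 has its double bond to C4. C1 is now bonded to four carbons, and C5 is the one stereocentre drawn. The ethoxy group, the difluoromethyl group and the two methyl groups have no bond that changes.

What remains is the height of the barrier at this one saddle point.

No structure was relaxed in a solvent: each number there rests on single points at the gas-phase geometries and is set against the gas phase; energies are electronic, at B3LYP-D3(BJ)/def2-SVP, the barrier counted from the complex of the two partners; 0.5 kcal/mol or less counts as about the same.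

The calculation gives a barrier of 7.0 kcal/mol in the gas phase.

The conductor-like model raises the barrier by 0.6 kcal/mol in acetonitrile and raises it by 0.3 kcal/mol in toluene: the second counts as about the same as in the gas phase.

SMD raises the barrier by 1.1 kcal/mol in acetonitrile and raises it by 0.8 kcal/mol in toluene.

The conductor-like model and SMD lie within 0.5 kcal/mol of each other in the barrier, for each solvent.

By charge is meant the IAO charge.

The labelled atoms are, as drawn, C4, N7 and S3 of the nitrile sulfide and C1 and C5 of the enol ether; at them C4-C1 and S3-C5 form, C4-N7 goes from a triple bond to a double bond, and C1-C5 drops to a single bond.

At the transition state the labelled atoms bear 0.15 e more charge, signs aside, than at the reactant end of the path.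

Take 100 steps computed alike whose labelled atoms bear over 0.10 e more charge, signs aside, at the transition state: acetonitrile in the conductor-like model lowers the barrier in 64 of them, leaves it about the same in 21 and raises it in 15; this step is among the 15 with the higher barrier; in SMD acetonitrile raises this step's barrier.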